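Groups at the reacting atoms, read off the drawing: `CC(C)[C-:4]([N+:10](C)=[CH2:8])[CH:3]=[C:5](C)[CH3:6]>>CC(C)/[C:4]([N:10](C)[CH3:8])=[CH:3]/[C:5](C)=[CH2:6]`. The step drawn here, read from left to right, is a [1,6] shift of hydrogen from a methyl group, cis to the dipole on the far carbon of the vinyl group, to the methylene end of a vinyl azomethine ylide, giving an N-methyl-1-aminodiene. On the left, C8 is a methylene carbon double-bonded to N10, and N10 carries the formal positive charge and a methyl group. C4 carries the formal negative charge and bears an isopropyl group, N10 and C3. C3 bears one hydrogen and is double-bonded to C5, and C5 bears C6 and a further methyl group. H6 is one of the three hydrogens on C6. In this step H6-C6 breaks and H6-C8 forms. N10-C8 drops to a single bond, and C5-C3 drops to a single bond. C3-C4 rises to a double bond, and C6-C5 rises to a double bond. New in the neutral product `[CH2:6]=[C:5](C)/[CH:3]=[C:4](/C(C)C)[N:10](C)[CH3:8]` are the dimethylamino group on C4, with C8 now a methyl group on N10, and the terminal methylene at C6. On geometries from B3LYP-D3(BJ)/def2-SVP throughout: electronic energies in the gas phase, with barriers from the reactant at its lowest located minimum. Between B3LYP-D3(BJ)/def2-SVP and ωB97M-V/def2-TZVP this step's barrier moves by +2.9 kcal/mol: from 6.0 kcal/mol to 8.9 kcal/mol. Of its class 127 steps are computed alike: for them that move has a median of +2.3 kcal/mol, and eight of ten lie between +1.2 kcal/mol and +3.3 kcal/mol: this step lies inside that span. The class's median added to the barrier at B3LYP-D3(BJ)/def2-SVP estimates the barrier at ωB97M-V/def2-TZVP for a next step computed alike, 1.1 kcal/mol being the allowance: eight of ten or more of the steps counted came within the allowance. Taken as it is, this step's barrier at B3LYP-D3(BJ)/def2-SVP misses the one at ωB97M-V/def2-TZVP by 2.9 kcal/mol; the median puts the sum at 8.3 kcal/mol, a distance of 0.6 kcal/mol: within the allowance. This step belongs to the 127 steps counted.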